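`CC(=O)[N-:3][N+:7](C)=[CH2:9].CC(=O)N[CH:5]=[CH2:6]`

Bonds to track in this step: C9-C5, N3-C6, C9-N7 and C5-C6, on this reaction: `CC(=O)[N-:3][N+:7](C)=[CH2:9].CC(=O)N[CH:5]=[CH2:6]>>CC(=O)N[C@H:5]1[CH2:9][N:7](C)[N:3](C(C)=O)[CH2:6]1`. As drawn, from left to right, this step is a 1,3-dipolar cycloaddition of an azomethine imine to an alkene. The azomethine imine is `CC(=O)[N-:3][N+:7](C)=[CH2:9]`. N3 carries the formal negative charge and an acetyl group. N7, its neighbour, carries the formal positive charge and a methyl group, and it is double bonded to C9, a methylene carbon. The alkene is `CC(=O)N[CH:5]=[CH2:6]`, an acetamide with a vinyl group on its nitrogen. C5 is the alkene carbon holding the acetamido nitrogen and one hydrogen, and C6 is the methylene end. The product side is one molecule, `CC(=O)N[C@H:5]1[CH2:9][N:7](C)[N:3](C(C)=O)[CH2:6]1`. Two bonds form: C9-C5 joins the methylene carbon of the dipole to the substituted alkene carbon, and N3-C6 joins the anionic nitrogen to the methylene end of the alkene. C9-N7 drops to a single bond, and C5-C6 drops to a single bond. Neither nitrogen has a formal charge in the product. The new ring has five atoms: two nitrogens and three carbons. In the product C5 is a stereocentre, bonded to two ring carbons, the acetamido nitrogen and one hydrogen. The two levels differ in how the energy is computed, not in the structures: the geometries are those of B3LYP-D3(BJ)/def2-SVP; the comparison is of electronic energies in the gas phase; each reaction energy is taken between the separate, relaxed molecules of the two sides. The reaction energy of this step is -43.1 kcal/mol at M06-2X/def2-TZVP, -46.0 kcal/mol at ωB97M-V/def2-TZVP; the shift is -2.9 kcal/mol. In this class, with 238 steps counted, the median shift is -2.9 kcal/mol, with eight of ten between -3.4 kcal/mol and -2.3 kcal/mol; this step is among those counted and lies inside that span. As to a further step of the class, the estimate of the reaction energy at ωB97M-V/def2-TZVP is the value at M06-2X/def2-TZVP less 2.9 kcal/mol, give or take 0.6 kcal/mol, that span's farthest reach from its median; it is the shift's spread that the margin measures: how near either level comes to the true value is another matter. On this step -43.1 kcal/mol less 2.9 kcal/mol gives -46.0 kcal/mol, which is the value computed at ωB97M-V/def2-TZVP to the tenth.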